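Start with the groups on the reacting atoms, and read them straight from the drawing: `CC(=O)[N-:6]/[N+:1](C)=[N:3]/C.C[C:4]#[CH:2]>>CC(=O)[N:6]1[N:1](C)[N:3](C)[C:4](C)=[CH:2]1`. The step drawn here, read from left to right, is a 1,3-dipolar cycloaddition of an azimine to an alkyne.

Take the left-hand molecule, the azimine `C/[N:3]=[N+:1](\C)[N-:6]C(C)=O`. You have a chain of three nitrogens: N6, N1 and N3. What sits on N6? An acetyl group, joined through its carbonyl carbon, and N6 carries the formal negative charge. The middle atom, N1, bears a methyl group and the formal positive charge. N3, at the other end of the chain, bears a methyl group as well, and a double bond joins it to N1.

Now the right-hand molecule, propyne, `[CH:2]#[C:4]C`. Its triple bond joins C4 and C2. C4 bears a methyl group, and C2 bears a hydrogen atom.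

Which atom pairs with which? The labels tell you. Two bonds form, each from one end of the nitrogen chain to one carbon of the alkyne. N3-C4 forms between the nitrogen with the methyl group and the alkyne carbon with the methyl group. N6-C2 forms between the nitrogen with the acetyl group and the alkyne carbon with the hydrogen.

What happens to the multiple bonds? N3-N1 drops to a single bond. C4-C2 drops to a double bond.

Does anything leave? No: every atom of both molecules is still there on the right of the arrow, and no bond is drawn as broken.

And what is new in the product, `CC(=O)N1C=C(C)N(C)N1C`? A ring of five atoms, with three nitrogens in a row and two carbons joined by a double bond. Each nitrogen in that ring keeps its group, and the product is drawn with no formal charges.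

B3LYP-D3(BJ)/def2-SVP for energies, geometries and harmonic frequencies alike, ideal gases at 298.15 K and 1 atm each; in this class two molecules meet at the saddle point, and barriers count from the separated molecules. Added here are the changes in zero-point energy and thermal enthalpy and the entropy term, which is minus the temperature times the change in entropy. 8.2 kcal/mol in electronic energy, 22.3 kcal/mol in free energy: a correction of +14.1 kcal/mol. Two molecules become one unit at the saddle point, so free motion turns into vibration: the entropy term alone comes to +13.4 kcal/mol. 338 reactions of the class are counted: their median correction is +13.7 kcal/mol, and four of five run from +12.1 kcal/mol to +14.7 kcal/mol; here it lies inside that range. A margin of 1.6 kcal/mol around the electronic barrier plus 13.7 kcal/mol took in at least four in five of these reactions: keep it for a further reaction. For this reaction the sum is 21.9 kcal/mol, the computed barrier 22.3 kcal/mol: a gap of 0.4 kcal/mol, inside the margin.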